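The difluoromethyl member: `CC(C)[C@H:3](C(F)F)[C:6](=O)[CH:8]=[N+:9]=[N-:4]>>CC(C)[C@H:3](C(F)F)[CH:8]=[C:6]=O.[N:9]#[N:4]`. The acetoxymethyl member: `CC(=O)OC[C@H:3](C(C)C)[C:6](=O)[CH:8]=[N+:9]=[N-:4]>>CC(=O)OC[C@H:3](C(C)C)[CH:8]=[C:6]=O.[N:9]#[N:4]`. Taken from left to right as drawn, the one reaction is a Wolff rearrangement and so is the other.

The single change between the two structures is the group on C3: the difluoromethyl member carries a carbon bearing two fluorines there, and the acetoxymethyl member carries a methylene carbon bearing the oxygen of an acetate. On the left-hand side of each reaction stands one molecule, a diazo ketone: C3 is bonded to the carbonyl carbon C6, C6 is bonded to C8, and C8 carries the diazo unit made up of N9 and N4. On the right-hand side stand two molecules, a ketene and dinitrogen. The bond changes are the same for both members. C3-C8 is a new bond on the right-hand side. C3-C6 breaks, and C8-N9 breaks, which sets the two nitrogens free as their own molecule. C6-C8 rises to a double bond, and N9-N4 rises to a triple bond. The changed group sits directly on C3 on both sides, so it stands on an atom whose bonds change. On the left-hand side C3 links it to C6, and on the right-hand side C3 links it to C8.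

Only the level changes; the reaction energies stay electronic and in the gas phase; a reaction energy is, for both members, the difference between the separate, relaxed molecules of the two sides, left-hand side subtracted from right-hand side; the same structures, those optimised at B3LYP-D3(BJ)/def2-SVP, are used at both levels; which member has the lower, that is the more negative, reaction energy is said only for differences above 1.0 kcal/mol. At B3LYP/def2-SVP, -25.1 kcal/mol is computed as the reaction energy of the difluoromethyl member, -26.4 kcal/mol as that of the acetoxymethyl member; the difference comes to 1.3 kcal/mol, and the lower value belongs to the acetoxymethyl member. At B3LYP-D3(BJ)/def2-SVP the reaction energy of the difluoromethyl member is -21.6 kcal/mol and that of the acetoxymethyl member -22.6 kcal/mol: too close to call, the difference being 1.0 kcal/mol. The difference, the acetoxymethyl member's reaction energy less the difluoromethyl member's, is what a formal exchange would cost or give: the acetoxymethyl member's reaction forwards together with the difluoromethyl member's backwards. From B3LYP/def2-SVP to B3LYP-D3(BJ)/def2-SVP, +3.5 kcal/mol is the shift of the difluoromethyl member's reaction energy and +3.8 kcal/mol that of the acetoxymethyl member's; the difference between the two changes by 0.3 kcal/mol, from -1.3 kcal/mol to -1.0 kcal/mol. For this class the count runs over 135 pairs, which draw on 108 reactions: a pair's difference changes by a median of 0.5 kcal/mol, against 2.8 kcal/mol for a reaction energy alone, both as sizes; in eight pairs out of ten the change is 0.9 kcal/mol or less; 73 pairs can be ranked at B3LYP/def2-SVP, and at B3LYP-D3(BJ)/def2-SVP the ranking is unchanged in 49, reversed in none and lost, as too close, in 24; that count includes this pair. If a further pair from the class is to be judged, the difference at B3LYP-D3(BJ)/def2-SVP can be put equal to the one at B3LYP/def2-SVP, a rule that is off by 0.9 kcal/mol or less eight times out of ten; the lower member stays the lower in 49 of 73 pairs that can be ranked; for a single reaction energy the median shift is 2.8 kcal/mol, two times the difference's 0.5 kcal/mol or more; whether either level is right in itself, these counts do not say. Carried over unchanged, this pair's difference would be off by 0.3 kcal/mol, within the 0.9 kcal/mol allowed; the ranking that can be given at B3LYP/def2-SVP, with the acetoxymethyl member lower, is too close to call at B3LYP-D3(BJ)/def2-SVP.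

How often such an estimate holds was counted on some computed cases of the class; for further cases it may hold less often.

On the same geometries the more reliable ωB97M-V/def2-TZVP gives reaction energies of -33.1 kcal/mol for the difluoromethyl member and -33.8 kcal/mol for the acetoxymethyl member.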